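Starting from `C[B:5](C)[C@@H:2]1[CH:3]=[CH:7][CH:9]=[C:8]1c1cc(F)cc(F)c1`, to which of its two ring neighbours does the boron atom shift, and what barrier does each shift have? The drawn molecule is a five-membered carbon ring. C2 is the saturated ring carbon: it bears a hydrogen and B5, and B5 in turn carries two methyl groups. The ring neighbours of C2 are C8, which bears the difluorophenyl group, and C3, which bears a hydrogen. The two ring double bonds lie between C3 and C7 and between C8 and C9. B5 thus has two adjacent carbons within reach, one substituted and one unsubstituted, and the fork lies between them.

The shift onto the substituted carbon is `C[B:5](C)[C@@H:2]1[CH:3]=[CH:7][CH:9]=[C:8]1c1cc(F)cc(F)c1>>C[B:5](C)[C@:8]1(c2cc(F)cc(F)c2)[CH:2]=[CH:3][CH:7]=[CH:9]1`. In this step B5-C8 forms and B5-C2 breaks. C2-C3 and C7-C9 rise to double bonds, while C8-C9 and C3-C7 drop to single bonds. The product has boron and the difluorophenyl group on one saturated ring carbon, and C2 has become a doubly bonded ring carbon with its hydrogen.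

The shift away from the group is `C[B:5](C)[C@H:2]1[CH:3]=[CH:7][CH:9]=[C:8]1c1cc(F)cc(F)c1>>C[B:5](C)[C@@H:3]1[CH:2]=[C:8](c2cc(F)cc(F)c2)[CH:9]=[CH:7]1`. This shift is drawn from the mirror image of the reactant shown earlier, but either enantiomer can take either path. Here B5-C3 forms and B5-C2 breaks. C2-C8 and C7-C9 rise to double bonds, while C3-C7 and C8-C9 drop to single bonds. The product has boron and a hydrogen on the saturated carbon C3, and the difluorophenyl group stays on a doubly bonded ring carbon.

The two paths therefore share the bond that is lost and differ in the bond that is made, and the ring stays five-membered on both. Three questions are open. How far have the two boron-carbon bonds of each path come at its saddle point? What barrier does each path have? What distinguishes one transition state from the other?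

Two conventions apply from here on. Throughout, barriers are counted from the reactant at its lowest located minimum; unless something else is named they are given in electronic energy, in the gas phase, at ωB97M-V/def2-TZVP//B3LYP-D3(BJ)/def2-SVP. In addition, bond orders are Wiberg bond orders in the IAO basis and charges are IAO charges, at B3LYP-D3(BJ)/def2-SVP.

For the boron atom moving onto C8, B5-C8 has made 69% of its change in bond order at the transition state of the shift onto the substituted carbon path, and B5-C2 has made 60% of its change in bond order. For the boron atom moving onto C3, B5-C3 has made 61% of its change in bond order at the transition state of the shift away from the group path, and B5-C2 has made 53% of its change in bond order.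

Now the barriers of the two paths. From the shift onto the substituted carbon path to the shift away from the group path the barrier in electronic energy above the reactant at its lowest located minimum at ωB97M-V/def2-TZVP//B3LYP-D3(BJ)/def2-SVP in the gas phase goes down by 3.5 kcal/mol, from 7.5 kcal/mol to 4.0 kcal/mol. In the calculation, the shift away from the group path is favoured over the shift onto the substituted carbon path, of the paths computed.

What distinguishes the two saddle points? The bond common to both paths is the natural place to begin, and the share of its change in bond order that B5-C2 has made at the transition state of the shift away from the group path, 53%, is smaller than that at the transition state of the shift onto the substituted carbon path, 60%. Where does each saddle point stand along its own path? The transition state of the shift onto the substituted carbon path is late, and the transition state of the shift away from the group path is central.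

Charge is the next question, and the atoms receiving boron are the ones to compare. The two paths show a charge of -0.06 e on C8 at the transition state of the shift onto the substituted carbon path and a charge of -0.19 e on C3 at the transition state of the shift away from the group path. For the atoms the paths have in common, the two paths are about the same in the charge on B5 and the charge on C2, all at the transition state.

How do the two products compare? The reaction energy in electronic energy between the separate, relaxed molecules of the two sides at ωB97M-V/def2-TZVP//B3LYP-D3(BJ)/def2-SVP in the gas phase on the shift away from the group path, 1.7 kcal/mol, is lower than that on the shift onto the substituted carbon path, 5.7 kcal/mol.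

The calculation also holds a second pair of barriers, and the barrier in electronic energy above the reactant at its lowest located minimum at B3LYP-D3(BJ)/def2-SVP in the gas phase on the shift away from the group path, 5.2 kcal/mol, is lower than that on the shift onto the substituted carbon path, 9.7 kcal/mol.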